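The bonds to watch in `C([N:9]([C@@H](c1ccc(cc1)/C=C/C#N)c1ccnc(n1)Nc1ccc(cc1)C#N)CCC[CH2:7][Br:4])CC>>c1c(Nc2nc([C@H](c3ccc(cc3)/C=C/C#N)[N+:9]3(CCC)CCC[CH2:7]3)ccn2)ccc(c1)C#N.[Br-:4]` are N9-C7, which forms, and C7-Br4, which breaks. What happens here is a ring closure in which an amine drives out bromide from its own chain. N9 carries three carbon groups: a propyl group, the four-carbon chain with Br4 at its tip, and a stereocentre bearing two rings. One of those rings is a benzene ring with a cyanovinyl arm, and the other is a pyrimidine ring with a cyanophenylamino arm. C7 is a methylene carbon whose neighbours are one chain carbon and Br4. The product holds a five-membered ring. Its nitrogen, N9, carries a formal positive charge, and Br4 is a separate anion.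

What does the transition state look like: how close is N9 to C7, and how stretched is C7-Br4? In the reactant, the calculation shows C7-Br4 of length 1.95 Å at the path's start. The saddle point shows 2.01 Å for N9-C7 and 2.53 Å for C7-Br4 at the saddle point. The product has N9-C7 at 1.53 Å at the end of the path.

How much of each bond is present at the saddle point? Here the bond orders are Wiberg values, computed with GFN2-xTB. The transition state has N9-C7 with a bond order of 0.36 at the saddle, beside C7-Br4 with a bond order of 0.51.

How high is the barrier, and how do the two sides of the step compare? Behind both geometries and energies stands OrbMol v2, which is a neural network potential. For the energies, the measure is gas-phase electronic energy, from the minimum at the start of the path, where nothing else is named. The calculation yields a barrier that comes to 28.4 kcal/mol. Next comes a reaction energy that comes to 0.9 kcal/mol from start to end of the path, where the products lie together as an ion pair. The path was traced from a single initial conformer. The potential aims to copy ωB97M-V/def2-TZVPD. The reaction energy is uphill only because nothing solvates the ions in the gas phase: in a polar solvent such a ring closure runs downhill, to the ammonium salt.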